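Which bonds have to be made and broken, label by label, in this reaction: `Brc1ccc([C:2](=[O:4])[N-:6][N+:9]#[C:3]c2ccccc2)cc1>>Brc1ccc(-[c:2]2[o:4][c:3](-c3ccccc3)[n:9][n:6]2)cc1`?

As drawn, from left to right, this step is a ring closure of an N-acyl nitrile imine to a 1,3,4-oxadiazole.

Read the changes straight off the drawing. One bond has to be made: C3-O4, a new bond between the carbon of the triple bond and the carbonyl oxygen. No bond has to be broken outright, and every pair of atoms joined in the reactant is still joined in the product. Three bonds change their order. C2-O4 is a double bond in the reactant and drops to a single bond. N6-C2 is a single bond in the reactant and gains double-bond character. C3-N9, a triple bond in the reactant, becomes a bond of the ring in the product.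

Now look at what sits on each atom of the reactant. The reacting atoms form an open chain of five: O4, C2, N6, N9, C3. C2 is the carbonyl carbon, and beyond O4 and N6 it carries a para-bromophenyl group. N6 bears the formal negative charge and is bonded to C2 and N9. N9 bears the formal positive charge and is bonded to N6 and C3. C3 carries a phenyl group, and N9 is its other neighbour. The two formal charges stand on neighbouring atoms, so the molecule is neutral overall. O4 and C3 are the two ends of the chain, and C3-O4 joins exactly these ends. The bond to bromine and the bonds inside the two phenyl rings stand outside the list of changes.

The product is a ring of five atoms closed by C3-O4, and it carries no formal charges. O4 now bears C2 and C3, and each of these two carbons keeps its aryl group.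

Counted from the reactant at its lowest located minimum; in this class one molecule passes through the saddle point; all at B3LYP-D3(BJ)/def2-SVP, geometries and harmonic frequencies too, as an ideal gas at 298.15 K and 1 atm. The Gibbs free energy of activation is the electronic barrier plus the changes in zero-point energy and thermal enthalpy, plus the entropy term, which is minus the temperature times the change in entropy. 6.6 kcal/mol in electronic energy, 7.2 kcal/mol in free energy: a correction of +0.6 kcal/mol. The entropy term alone comes to +1.6 kcal/mol: a single molecule keeps its translation and nearly all its rotation on the way to the saddle point. 97 reactions counted for the class: a median correction of +0.8 kcal/mol, four in five between +0.4 kcal/mol and +1.4 kcal/mol; here it lies inside that range. A margin of 0.6 kcal/mol around the electronic barrier plus 0.8 kcal/mol took in at least four in five of these reactions: keep it for a further reaction. For this reaction the sum is 7.4 kcal/mol, the computed barrier 7.2 kcal/mol: a gap of 0.2 kcal/mol, inside the margin.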